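I start where the forecaster started. The forecaster thought of a nitrogen walking across a two-carbon span. I write the reactant down: `C[NH:3][C:5](=O)[C:9]#[N:1]`. The methylamino nitrogen N3 sits on the carbonyl carbon C5. C5 carries the cyano group through C9, and N1 is the outer atom of that group. The product is `C[NH:3][N:1]=[C:9]=[C:5]=O`. Here N3 is bonded to N1, and the chain from N1 through C9 and C5 to oxygen is drawn with double bonds throughout. So N3-C5 breaks and N3-N1 forms. The reacting atoms N3, C5, C9 and N1 close a ring of four atoms at the transition state.

Now the forecaster's case. The forecaster reasoned that the amide nitrogen shares its lone pair with the carbonyl group and that this stabilisation would be gone in the product. It reasoned that the cyano nitrogen should be a poor acceptor for a nitrogen lone pair, so the new bond should give back little. The forecaster argued that the small ring would force an awkward angle of approach and that the cyano group would have to rehybridise at both of its atoms. The forecaster judged the cumulated product to be much less stable than the amide, so it expected a step that costs a lot of energy. The forecaster concluded that the barrier should be that of a forbidden-like shift with the amide stabilisation lost on top. It expected a late transition state, with the bond to C5 stretched a good way and the new bond to N1 already fairly short.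

I turn to the geometry. I take the new bond as my starting question. The optimised saddle point has N3-N1 measuring 1.58 Å at the transition state, and I set beside it N3-N1 measuring 1.31 Å at the product end of the path. On this distance, the blind forecast of 1.80 Å for N3-N1 at the transition state came out 0.22 Å too long.

Next, the bond that goes. At the start I find N3-C5 measuring 1.36 Å at the reactant end of the path, and the saddle point shows N3-C5 measuring 1.71 Å at the transition state. The forecast of 1.95 Å for N3-C5 came out 0.24 Å too long.

How far along is each bond? I need a convention for that: by bond order is meant the Wiberg bond order in the IAO basis, by charge the IAO charge, at B3LYP-D3(BJ)/def2-SVP. For the new bond, N3-N1 has made 63% of its change in bond order at the transition state. For the amide bond, N3-C5 has made 52% of its change in bond order. I note the mean as well: on average the two forming and breaking bonds stand at 58% of their change in bond order. As to where the saddle point lies on the path, the blind forecast that the transition state would be late does not hold: the saddle point is central.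

What is left is the height. A word on the energies: the level is ωB97M-V/def2-TZVP//B3LYP-D3(BJ)/def2-SVP in the gas phase and the energies are given in electronic energy, unless something else is named; a barrier is counted from the minimum at the reactant end of the path. The whole step comes with a reaction energy of 61.7 kcal/mol in electronic energy between the minima at the two ends of the path at ωB97M-V/def2-TZVP//B3LYP-D3(BJ)/def2-SVP in the gas phase. The climb to the four-atom ring comes out as a barrier of 92.3 kcal/mol in electronic energy above the minimum at the reactant end of the path at ωB97M-V/def2-TZVP//B3LYP-D3(BJ)/def2-SVP in the gas phase. Against that number, the blind forecast of 58.0 kcal/mol for the barrier in electronic energy above the minimum at the reactant end of the path at ωB97M-V/def2-TZVP//B3LYP-D3(BJ)/def2-SVP in the gas phase came out 34.3 kcal/mol too low.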